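Trust nothing here that the structures do not show. The drawing comes before anything else: `C1CC([c:5]2[cH:2][cH:13][c:8]([O:7][CH2:10][CH:12]=[CH2:9])[cH:4][cH:1]2)C1>>C1CC([C:5]2=[CH:2][C@H:13]([CH2:9][CH:12]=[CH2:10])[C:8](=[O:7])[CH:4]=[CH:1]2)C1`. On the left, O7 is bonded to two carbons: the ring carbon C8 and the methylene carbon C10. C10 carries C12, which is joined by a double bond to the terminal carbon C9. So the allyl group hangs from O7 by its C10 end. Next to C8 stands C13, a ring carbon that bears one hydrogen; C4 is the other neighbour of C8 and bears one hydrogen too. The cyclobutyl group is bonded to C5, across the ring from C8. C2 lies between C13 and C5, and C1 lies between C5 and C4.

On the right, C13 holds its hydrogen and the allyl group, now attached through C9. C8 is a carbonyl carbon with O7 as its oxygen, and C12 is joined by a double bond to C10. Drawn so, C13-C9 forms and O7-C10 breaks. C8-O7 rises to a double bond, C10-C12 rises to a double bond, and C12-C9 drops to a single bond. C2-C5 and C1-C4 stand as double bonds on this side, with C5-C1 single between them. The drawing names the bonds and says nothing of their timing or of the height of the climb.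

The step drawn here, read from left to right, is a Claisen-type [3,3]-sigmatropic rearrangement of an allyl vinyl or allyl aryl ether, sulfide or amine.

The setting, unless another is named: electronic energy, B3LYP-D3(BJ)/def2-SVP, the gas phase, with a barrier measured from the minimum at the reactant end of the path. Bond orders are Wiberg bond orders in the IAO basis.

How far apart do C13 and C9 stand near the start of the stretch, and how much of O7-C10 is there? At 4% of the stretch of the path in which the bonds change, the electronic energy at B3LYP-D3(BJ)/def2-SVP in the gas phase is 12.9 kcal/mol above the minimum at the reactant end of the path, with C13-C9 at 2.61 Å (bond order 0.05), O7-C10 at 1.50 Å (0.87).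

With O7-C10 and C13-C9 both in play, how high does the energy climb? The calculation gives a 34.1 kcal/mol barrier in electronic energy above the minimum at the reactant end of the path at B3LYP-D3(BJ)/def2-SVP in the gas phase. Beside it stands a 40.1 kcal/mol barrier in electronic energy above the minimum at the reactant end of the path at ωB97M-V/def2-TZVP//B3LYP-D3(BJ)/def2-SVP in the gas phase.

Where, for C13-C9 and O7-C10, does the transition state lie? The transition state is reached at 54% of the stretch of the path in which the bonds change. The two forming and breaking bonds have made 55% of their change in bond order at the transition state, on average: by that measure (under 40% early, over 60% late) it is central; where it lies on the way, in per cent of the stretch, is another measure.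

Do O7-C10 and C13-C9 change together or one after the other? Along the path O7-C10 changes before C13-C9. In figures, O7-C10 reaches half of its change at 39% of the stretch of the path in which the bonds change, while C13-C9 reaches half of its change at 62% of that stretch.

Which of the two has come further at the transition state? At the transition state, C13-C9 is less advanced than O7-C10. The path has a single stage.

What is left of O7-C10, and what has become of C13-C9, at the close of the stretch? At 100% of the stretch of the path in which the bonds change, the electronic energy at B3LYP-D3(BJ)/def2-SVP in the gas phase is 19.3 kcal/mol above the minimum at the reactant end of the path, with C13-C9 at 1.63 Å (bond order 0.88), O7-C10 at 2.54 Å (0.04). From the point at 100% of that stretch the energy has 7.9 kcal/mol yet to fall to the minimum at the product end of the path. The step carries a reaction energy of 11.4 kcal/mol in electronic energy between the minima at the two ends of the path at B3LYP-D3(BJ)/def2-SVP in the gas phase.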